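Student: How high is the barrier for this step, and how long are the two changing bonds at the transition state: `c1(-c2scc(-c3[c:9]([Cl:7])nccc3)n2)c(SC)sc(c1)/C(=N\[H])N.C[S-:3]>>C(/c1cc(-c2scc(n2)-c2[c:9](nccc2)[S:3]C)c(s1)SC)(N)=N/[H].[Cl-:7]`?

Tutor: Seeing the structures, the forecaster reasoned that S3 would attack C9 as chloride left. The forecaster judged the ring nitrogen to be the only strong activator on that ring. It reasoned that the thiazolyl group beside C9 would add only a mild pull. The forecaster argued that chloride should be a reasonable leaving group and that a thiolate should be a soft, fairly stabilised nucleophile. The forecaster reasoned that contacts between the anion and the ring hydrogens would be lost at the transition state, and that the large conjugated substrate would spread charge well. The forecaster concluded that weak activation and this nucleophile would fix the height of the barrier. For the lengths, the forecaster expected a fairly balanced transition state. It reasoned that C9-Cl7 should be clearly stretched there, and that C9-S3 should stand somewhat longer than in the product.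

The step is an attack by an anion at an aromatic carbon that bears a halogen.

Now read the drawing with me. In the substrate, C9 belongs to the six-membered ring. It is bonded to the ring nitrogen, to the ring carbon that bears the thiazole, and to Cl7. S3 carries the negative charge and a methyl group. C9-S3 forms and C9-Cl7 breaks. In the product S3 is bonded to C9, and Cl7 is a chloride ion.

Let us go to the calculation.

Behind both energies and geometries stands a neural network potential named OrbMol v2.

Energies are gas-phase free energy (low modes treated after Grimme, at 298 K and 1 atm), counted from the complex of the two partners.

How high is the barrier, then? This step has an 8.3 kcal/mol barrier. The barrier counts from a single arrangement and conformer of the partners, and a lower one is not ruled out.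

The blind forecast of 17.0 kcal/mol for the barrier lay 8.7 kcal/mol too high.

The same step has a reaction energy that comes to -37.7 kcal/mol from start to end of the path, where the products remain together as one complex.

For the two bonds, charges and Wiberg bond orders come from GFN2-xTB.

Take the bond that forms. The saddle point has a bond order of 0.38 for C9-S3 at the saddle point. The optimised structures show C9-S3 at 1.78 Å at the end of the path and C9-S3 at 2.39 Å in the transition state.

The forecast of 2.20 Å for C9-S3 ended up 0.19 Å too short.

Now the bond that breaks, where the saddle point has a bond order of 0.88 for C9-Cl7. The computed structures give C9-Cl7 measuring 1.74 Å at the path's start and C9-Cl7 at 1.81 Å in the transition structure.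

The guess of 2.05 Å for C9-Cl7 proved 0.24 Å too long. The potential was trained to match ωB97M-V in def2-TZVPD. To match DFT on like steps, the energy of the saddle point was lowered by three tenths of a kcal/mol.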